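How high is the barrier for this step, and how close could somebody come who saw only the structures? The calculation used OrbMol v2, a neural network potential.

Let us begin with what the forecaster could see, and what not. It had the structures, the bonds that change, the level, the medium and the question, and it had no number of the calculation. Here is the step as drawn: `COc1ccc2n[c:7]([Cl:9])c(/C=C\c3cc(C(F)(F)F)cc(C(F)(F)F)c3)cc2c1.c1cn[n-:4]c1>>COc1ccc2n[c:7](-[n:4]3cccn3)c(/C=C\c3cc(C(F)(F)F)cc(C(F)(F)F)c3)cc2c1.[Cl-:9]`. The drawing shows an attack of an anionic nucleophile on an aromatic carbon that bears a halogen. In the substrate, C7 is a ring carbon bearing Cl9; in the pyrazolide, N4 carries the formal negative charge. C7-N4 forms and C7-Cl9 breaks.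

Now follow the forecaster's thinking. The forecaster reasoned that the pyrazolide would be a weak nucleophile, with its charge shared over two nitrogens and an aromatic ring. It expected the anion to nestle against the substrate before attack, above all against the ring with the two trifluoromethyl groups. The forecaster reasoned that reaching C7 would give up part of that stabilisation, and that this should raise the barrier. Against this, the forecaster argued that chloride departure would provide a strong driving force. The forecaster concluded with one figure for the barrier.

For the geometry, the forecaster reasoned that a weak, stabilised nucleophile should give a transition state that is not very early. It expected C7-N4 to stay clearly longer than a normal single bond. It also expected C7-Cl9 to be stretched, with chloride partly but incompletely departed.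

Now we can open the calculation. For everything that comes next, read electronic energy, gas phase, counted from the complex of the two partners, unless said otherwise.

So, how high is the climb? The calculation finds a 10.1 kcal/mol barrier. Only one starting conformer was followed. The blind forecast of 13.0 kcal/mol for the barrier came out 2.9 kcal/mol too high. Beside that climb stands a reaction energy of -32.5 kcal/mol, between the minima at the two ends of the path. One correction fitted to DFT is in the numbers, the saddle point lowered by three tenths of a kcal/mol.

Let us turn to the saddle point itself. Wiberg bond orders and charges come from GFN2-xTB. Between the two partners, the pyrazolide has given up charge at the transition state, and the substrate has taken up charge at the transition state.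

Take the new bond next. The product has C7-N4 measuring 1.42 Å at the product end of the path, and the optimised saddle point has C7-N4 measuring 1.96 Å at the transition state. The forecast of 1.90 Å for C7-N4 came out 0.06 Å too short, which counts as a hit. That same structure carries a C7-N4 bond order of 0.42.

Cl9 remains. The saddle point has a C7-Cl9 bond order of 0.87. On the reactant side we find C7-Cl9 measuring 1.75 Å at the reactant end of the path, and the saddle point shows C7-Cl9 measuring 1.82 Å at the transition state. The forecast of 2.10 Å for C7-Cl9 came out 0.28 Å too long. The potential mimics ωB97M-V/def2-TZVPD.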